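The groups on the reacting atoms can be read straight off the drawing: `COC(OC)[C@@:2]1(C)[CH2:8][O:3][C:5]1=O>>COC(OC)[C:2](C)=[CH2:8].O=[C:5]=[O:3]`. The step drawn here, read from left to right, is a loss of carbon dioxide from a beta-lactone ([2+2] cycloreversion to an alkene).

The starting molecule is built around a four-membered ring of C2, C8, O3 and C5, joined in that sequence and closed by the bond from C5 back to C2. C2 carries no hydrogen. Its four neighbours are all carbon: C8, C5, a methyl group and a dimethoxymethyl group, which is a single carbon bearing one hydrogen and two methoxy groups. C2 is also the one stereocentre in the drawing. Next to it, C8 is a plain methylene with two hydrogens, bonded to C2 and to the ring oxygen O3. O3 is the ester oxygen of the lactone and links C8 to C5. C5 is the carbonyl carbon, with a double bond to an oxygen outside the ring; that oxygen carries no label and stays on C5.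

One molecule goes in and two come out. Two ring bonds break, C2-C5 and C8-O3, and these are opposite sides of the ring. The two remaining ring bonds stay in place: C2-C8 rises to a double bond, and O3-C5 rises to a double bond. The methyl group, the dimethoxymethyl group and all the hydrogens keep the bonds they have. The new alkene has its double bond between C2, which now bears the methyl and dimethoxymethyl groups and is a stereocentre no longer, and C8, a methylene end. C5 is now the carbon of carbon dioxide, with a double bond to O3 and another to the unlabelled oxygen.

Both barriers count from the reactant at its lowest located minimum, at B3LYP-D3(BJ)/def2-SVP in the gas phase, with geometries and harmonic frequencies of that level; in this class one molecule passes through the saddle point. The energy that vibrations keep at absolute zero, the zero-point energy, differs between starting point and saddle point: that difference is added. This reaction's barrier: 38.7 kcal/mol in electronic energy, 36.0 kcal/mol with zero-point energy; the correction is -2.7 kcal/mol. In the 170 reactions counted for this class the median correction is -2.4 kcal/mol, four in five from -2.8 kcal/mol to -2.0 kcal/mol. Taking 2.4 kcal/mol off the electronic barrier of each of these reactions gave the one with zero-point energy to within 0.4 kcal/mol in at least four cases in five: the margin to keep. 38.7 kcal/mol less 2.4 kcal/mol leaves 36.3 kcal/mol; computed: 36.0 kcal/mol; the gap, 0.3 kcal/mol, lies inside the margin.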